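The groups at the reacting atoms can be read straight off the drawing: `O=[c:8]1[o:3][n:2][c:4](-[c:6]2ccc(-c3c(F)c(F)c(F)c(F)c3F)nc2)[o:1]1>>O=[C:8]=[O:3].Fc1c(F)c(F)c(-c2cc[c:6]([N:2]=[C:4]=[O:1])cn2)c(F)c1F`. The step drawn here, read from left to right, is a loss of carbon dioxide from a dioxazolone to an isocyanate (the Lossen type).

The left side is a single molecule, `O=[c:8]1[o:3][n:2][c:4](-[c:6]2ccc(-c3c(F)c(F)c(F)c(F)c3F)nc2)[o:1]1`. Its dioxazolone ring has five members: two carbons, two oxygens and one nitrogen. C8 carries a carbonyl oxygen outside the ring and is bonded to the ring oxygens O1 and O3. O3 is bonded to N2, N2 to C4, and O1 links C4 back to C8. N2 and O3 carry nothing outside the ring.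

The one substituent on the ring stands on C4: a pyridine ring, attached through its carbon C6. Both ring neighbours of C6 are carbons bearing a hydrogen, and the pyridine nitrogen lies one carbon away from C6. Across the pyridine ring from C6 sits a pentafluorophenyl group, on the carbon next to the pyridine nitrogen.

The right side is two separate molecules. One is carbon dioxide, `O=[C:8]=[O:3]`, made up of C8, O3 and the carbonyl oxygen. The other is the isocyanate `[O:1]=[C:4]=[N:2][c:6]1ccc(-c2c(F)c(F)c(F)c(F)c2F)nc1`, with the chain of N2, C4 and O1 standing on the pyridine ring at C6.

One new bond appears on the product side: C6-N2 forms. Three bonds are gone: C6-C4 breaks, N2-O3 breaks and C8-O1 breaks. C6 passes from C4 to N2. C4-O1 rises to a double bond, and O3-C8 rises to a double bond.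

All energies are electronic energies in the gas phase; only the level of the energy changes: the geometries are those of B3LYP-D3(BJ)/def2-SVP; a reaction energy is the difference between the separate, relaxed molecules of the two sides. For this step the calculation gives a reaction energy of -42.6 kcal/mol at B3LYP-D3(BJ)/def2-SVP and of -39.2 kcal/mol at ωB97M-V/def2-TZVP: the reaction energy shifts by +3.4 kcal/mol. Within the class, over 256 counted steps, the shift has its median at +3.1 kcal/mol; +2.8 kcal/mol to +3.5 kcal/mol holds eight of ten; this step, one of those counted, lies inside that span. For a further step in this class, add 3.1 kcal/mol to its reaction energy at B3LYP-D3(BJ)/def2-SVP to estimate the one at ωB97M-V/def2-TZVP; the margin is 0.4 kcal/mol, that span's farthest reach from its median; that margin is on the change of level alone. On this step: -42.6 kcal/mol plus 3.1 kcal/mol gives -39.5 kcal/mol; the value computed at ωB97M-V/def2-TZVP is -39.2 kcal/mol, a gap of 0.3 kcal/mol, inside the margin.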